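Look at the reacting atoms and what sits on each of them: `[CH:6]#[N+:8][NH-:3].COc1cccc([C:5]#[CH:2])c1>>COc1cccc(-[c:5]2[cH:6][n:8][nH:3][cH:2]2)c1`. You have two molecules here. In the smaller one, C6 carries a single hydrogen and is tied to N8 by a triple bond. N8 bears the formal positive charge, and next to it stands N3, with a hydrogen and the formal negative charge. So C6, N8 and N3 form a chain, with charges on its two nitrogens. In the other molecule, C5 and C2 share a triple bond. C5 carries the benzene ring, whose methoxy group stands meta to the alkyne, and C2 is the terminal carbon with its hydrogen. As drawn, from left to right, this step is a 1,3-dipolar cycloaddition of a nitrile imine to an alkyne.

Now read the product side of the drawing. C6 must bond to C5, and N3 must bond to C2, so two bonds form. The atoms C5, C6, N8, N3 and C2 then make up a five-membered ring. In that ring, C6 lies between C5 and N8, N8 between C6 and N3, and C2 between N3 and C5. C5 keeps the benzene ring and N3 keeps its hydrogen. The hydrogens on C6 and C2 stay where they are, and no atom leaves.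

You need two conventions before you walk along the path. What follows is electronic energy at B3LYP-D3(BJ)/def2-SVP in the gas phase, with each barrier counted from the complex of the two partners, wherever nothing else is named. The bond orders are of Wiberg's kind, in the IAO basis.

Now put your eye on the pairs that have to meet, C6 with C5 and N3 with C2. 1% of the way along the stretch of the path in which the bonds change, the electronic energy at B3LYP-D3(BJ)/def2-SVP in the gas phase lies 8.7 kcal/mol above the complex of the two partners; C6-C5 measures 2.61 Å (bond order 0.07), N3-C2 measures 2.58 Å (0.08).

Where does the transition state lie? 22% of the stretch of the path in which the bonds change lies before the transition state. How high is it? The saddle point carries a barrier that comes to 12.1 kcal/mol in electronic energy above the complex of the two partners at B3LYP-D3(BJ)/def2-SVP in the gas phase. Beside it stands a barrier that comes to 13.5 kcal/mol in electronic energy above the complex of the two partners at ωB97M-V/def2-TZVP//B3LYP-D3(BJ)/def2-SVP in the gas phase. And how far have the two forming bonds come there? The two forming bonds have made 17% of their change in bond order at the transition state, on average: by that measure (under 40% early, over 60% late) it is early; where it lies on the way, in per cent of the stretch, is another measure. The path runs in one stage.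

Now go to the other side of the stretch and look once more at C6-C5 and N3-C2. 99% of the way along the stretch of the path in which the bonds change, the electronic energy at B3LYP-D3(BJ)/def2-SVP in the gas phase lies 89.2 kcal/mol below the complex of the two partners; C6-C5 measures 1.46 Å (bond order 1.23), N3-C2 measures 1.45 Å (1.20). From the point at 99% of that stretch the energy has 15.1 kcal/mol yet to fall to the minimum at the product end of the path. The calculation gives a reaction energy of -104.3 kcal/mol in electronic energy between the minima at the two ends of the path at B3LYP-D3(BJ)/def2-SVP in the gas phase.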